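`CCC(=O)[C:1]1=[CH:2][C@H:7](C)[C:5](=[O:6])[CH2:9]1`

The ketone carbon C5 sits in a ring between C7, which bears a methyl group and one hydrogen, and C9, a methylene carbon; the reaction as drawn is `CCC(=O)[C:1]1=[CH:2][C@H:7](C)[C:5](=[O:6])[CH2:9]1>>CCC(=O)[C:1](/[CH:2]=[CH:7]\C)=[CH2:9].[C-:5]#[O+:6]`. As drawn, from left to right, this step is a cheletropic loss of carbon monoxide from a cyclic ketone to a diene. The ring of `CCC(=O)[C:1]1=[CH:2][C@H:7](C)[C:5](=[O:6])[CH2:9]1` has five atoms and runs C1, C2, C7, C5, C9, with its one carbon-carbon double bond between C1 and C2. C2 carries one hydrogen, and C1 carries a propanoyl group, whose carbonyl group lies outside the ring. C7 is the one stereocentre of this molecule. Two molecules stand on the product side. One, `[CH2:9]=[C:1](/[CH:2]=[CH:7]\C)C(=O)CC`, is an open-chain ketone with a diene unit running from C9 to C7, in which C9 is a terminal methylene. The other, `[C-:5]#[O+:6]`, is carbon monoxide, made up of C5 and O6. C7-C5 breaks and C9-C5 breaks. No bond joins a pair of atoms that was unbonded in the ring. C7-C2 rises to a double bond, C1-C9 rises to a double bond, and C2-C1 drops to a single bond. C5-O6, double in the ring, is drawn triple in carbon monoxide, with a formal negative charge on C5 and a formal positive charge on O6. The C7-C2 double bond is drawn cis, with C1 and the methyl group on the same side. The energies are electronic, in the gas phase; a reaction energy is the difference between the separate, relaxed molecules of the two sides; the two levels differ in how the energy is computed, not in the structures: the geometries are those of B3LYP-D3(BJ)/def2-SVP. For this step the calculation gives a reaction energy of 29.5 kcal/mol at B3LYP/def2-SVP and of 32.8 kcal/mol at B3LYP-D3(BJ)/def2-SVP; that is a shift of +3.3 kcal/mol. Within the class, over 454 counted steps, shifts run from +2.7 kcal/mol to +4.2 kcal/mol in eight cases of ten, with a median of +3.7 kcal/mol; this step, one of those counted, lies inside that span. As to a further step of the class, add 3.7 kcal/mol to its reaction energy at B3LYP/def2-SVP to estimate the one at B3LYP-D3(BJ)/def2-SVP, usually to within 1.0 kcal/mol (how far that span reaches from its median); such a margin covers the move from one level to the other and says nothing of the error left at the second. Worked on this step, 29.5 kcal/mol plus 3.7 kcal/mol makes 33.2 kcal/mol; at B3LYP-D3(BJ)/def2-SVP the calculation gives 32.8 kcal/mol; the two values lie 0.4 kcal/mol apart, inside the margin.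

How often such an estimate holds was counted on some computed cases of the class; for further cases it may hold less often.

For steps of this kind the more reliable ωB97M-V/def2-TZVP puts the reaction energy about 5 kcal/mol lower than B3LYP-D3(BJ)/def2-SVP does, which would make it about +28 kcal/mol for this step.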